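Two drawings, and nothing taken on trust: `[C-:1]#[O+:11].C[N:3](O)[C:10](N)=O>>C[N:3](O)[C:1](=[O:11])[C:10](N)=O` is the first reaction and `O=[C:7]=[N:4]C(O)O.[CH4:5]>>O=[C:7]([NH:4]C(O)O)[CH3:5]` the second reaction. When carbon monoxide enters a substituted urea and methane adds across an isocyanate, which of the two has the higher barrier in electronic energy, which in free energy, and by how much does the gap between them change from the one kind of energy to the other?

The first reaction deserves an audit, atom by atom. On its left stand carbon monoxide, `[C-:1]#[O+:11]`, and the urea `C[N:3](O)[C:10](N)=O`. C1 is the carbon of carbon monoxide and O11 its oxygen; the drawing gives C1 a formal negative charge, O11 a formal positive charge, and a triple bond between them. N3 is the urea nitrogen that carries a methyl group and a hydroxyl group. C10 is the carbonyl carbon of the urea, joined to N3, to an amino group and to its own oxygen.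

Now check the right side. N3 still carries its methyl group and its hydroxyl group, but its carbonyl neighbour is now C1. C10 still carries its amino group and its oxygen, and its new neighbour is C1 as well. The account of bonds is short: N3-C10 breaks, N3-C1 forms and C1-C10 forms. C1-O11 is drawn as a triple bond on the left and a double bond on the right, and the formal charges are gone. Every heavy atom of the left side is found again on the right. The carbon of carbon monoxide has entered the bond between the nitrogen and the carbonyl carbon, and the product has two carbonyl groups side by side, with an amide nitrogen at each end of the pair. The hydrogens sit on the methyl, hydroxyl and amino groups, and each of those groups comes through as drawn. At the transition state three of the four named atoms form a ring, and a bond that changes lies outside it.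

The second reaction gets the same audit. On its left stand the isocyanate `O=[C:7]=[N:4]C(O)O` and methane, `[CH4:5]`. C7 is the central carbon of the isocyanate, with a double bond to its oxygen and a double bond to N4. N4 is joined in turn to a carbon that bears two hydroxyl groups and a hydrogen. C5 is the carbon of methane, and H5 is one of its hydrogens. On the right, C7 carries its oxygen, N4 and C5, and N4 carries the former H5. The account here: C5-H5 breaks, C5-C7 forms, N4-H5 forms, and N4-C7 drops to a single bond. Methane has been split across the carbon-nitrogen double bond, its methyl group on C7 and its hydrogen on N4. What stands at the end is an amide, with a methyl group on its carbonyl carbon and, on its nitrogen, the carbon with the two hydroxyl groups. The reacting atoms form a ring of four atoms at the transition state.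

Now the two audits side by side, with the drawings as the sole witness. In each reaction a new carbon-carbon bond forms and a nitrogen atom takes a new partner, and each product carries an amide group. The bond that breaks is a carbon-nitrogen bond in the first reaction and a carbon-hydrogen bond in the second reaction. The hydroxyl groups differ in their place as well: one sits on the reacting nitrogen in the first reaction, and two sit on a carbon beside the reacting nitrogen in the second reaction. Set side by side, one or more of the bonds that form or break in the second reaction end at a hydrogen atom, in the first reaction none does; both start from two molecules and end as one; the two are paired because their electronic barriers lie within 5.0 kcal/mol, their heavy atoms within three, they share no molecule and are not of one class. The level is ωB97M-V/def2-TZVP on geometries from B3LYP-D3(BJ)/def2-SVP in the gas phase throughout; each barrier is counted from the separated molecules. Temperature 298.15 K; zero-point and thermal terms from a frequency calculation at B3LYP-D3(BJ)/def2-SVP. The first reaction's barrier in kcal/mol: electronic energy 65.0; with zero-point energy 65.7; enthalpy 64.6; free energy (harmonic, 1 atm) 76.2; free energy (low modes after Grimme, 1 M) 74.4. The second reaction's barrier in kcal/mol: electronic energy 69.9; with zero-point energy 68.3; enthalpy 67.2; free energy (harmonic, 1 atm) 77.9; free energy (low modes after Grimme, 1 M) 75.9. From 1 atm to 1 M both free-energy barriers fall by 1.9 kcal/mol at 298.15 K (RT ln 24.46): in each reaction two molecules become one saddle point. The low modes' treatment after Grimme moves the first reaction's barrier by about 0.0 and the second's by about 0.0 kcal/mol in the last step, apart from the standard state.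

In electronic energy the second reaction's barrier is the higher by 4.9 kcal/mol, in free energy (low modes after Grimme, 1 M) by 1.5 kcal/mol: the gap has shrunk by 3.4 kcal/mol. Zero-point energy changes the first reaction's barrier less the second's by +2.3, the step to enthalpy by 0.0, the step to free energy by +0.9 and the last step by +0.2 kcal/mol; a plus raises the first reaction's barrier against the second's. The largest of the four parts is that of zero-point energy; that step leads in 57 of every 100 pairs of this kind (a hydrogen at the changing bonds in one reaction alone; both from two molecules to one) chosen as this one is, computed alike, in which one step leads at all. Adding zero-point energy moves the second reaction's barrier by -1.6 and the first reaction's by +0.7 kcal/mol: the second reaction's step is the lower.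

In the second reaction as drawn, C5-H5 sits in methane, and its carbon C5 ends up on C7. As drawn, the first reaction starts with six bonds to hydrogen, the second with seven. Above 2,500 cm-1 the first reaction has six modes in the two separate molecules and six at the saddle point, the second seven and six; in both the first count equals the number of bonds to hydrogen atoms; C5-H5, the one bond to hydrogen that breaks in the second reaction, stands beside one such mode that is missing at its saddle point; the first reaction has no bond to hydrogen that breaks and keeps every such mode. The first reaction's zero-point step has -0.5 from the modes above 2,500 cm-1 and +1.2 kcal/mol from all other modes together, the second's -4.7 and +3.1 kcal/mol: the part of the modes above 2,500 cm-1 is the lower in the second reaction. In this pair, as in 67 of 100 of its kind, the lower zero-point step is that of the reaction with a hydrogen among the atoms whose bonds form or break; here every pair of the kind is counted, whichever step leads, and only the two zero-point steps are compared. The modes above 2,500 cm-1 are the stretches of the bonds to hydrogen; in the second reaction the hydrogen whose bond breaks has no such stretch at the saddle point, and that stretch's zero-point energy comes off the barrier; all other modes together close again 1.9 kcal/mol of the gap of 4.2 kcal/mol that the modes above 2,500 cm-1 put between the two zero-point steps.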